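Question: in `C=CC[N+:1](=[CH2:4])[O-:9].O=[N+]([O-])[CH:2]=[CH2:8]>>C=CC[N:1]1[CH2:4][CH2:8][C@@H:2]([N+](=O)[O-])[O:9]1`, which bonds are new on the product side, which are gone, and what sits at the reacting atoms?

Answer: on the left side, N1 of the nitrone `C=CC[N+:1](=[CH2:4])[O-:9]` carries an allyl group and has two further neighbours: a methylene end, C4, joined to it by a double bond, and O9, joined to it by a single bond. N1 bears a formal positive charge and O9 a formal negative one. The second molecule, nitroethene `[CH2:8]=[CH:2][N+](=O)[O-]`, is a two-carbon alkene: C2 carries the nitro group and one hydrogen, and C8, the other alkene carbon, is a methylene end. As drawn, from left to right, this step is a 1,3-dipolar cycloaddition of a nitrone to an alkene. The right side is one molecule, the isoxazolidine `C=CC[N:1]1[CH2:4][CH2:8][C@@H:2]([N+](=O)[O-])[O:9]1`, a five-membered ring. Two bonds form: C4-C8 joins the two methylene ends, and O9-C2 joins the nitrone oxygen to the carbon with the nitro group. C4-N1 drops to a single bond, and C8-C2 drops to a single bond. The formal charges on N1 and O9 are gone on the product side. C2 has four different substituents there, namely O9, C8, the nitro group and one hydrogen, and it is drawn as a stereocentre with one defined configuration.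

By reaction energy is meant the difference between the separate, relaxed molecules of the two sides; the geometries come from B3LYP-D3(BJ)/def2-SVP and stay the same at both levels; the energies are electronic, in the gas phase. The reaction energy of this step is -36.5 kcal/mol at B3LYP-D3(BJ)/def2-SVP, -29.1 kcal/mol at B3LYP-D3(BJ)/def2-TZVP: the reaction energy shifts by +7.4 kcal/mol. In this class, with 482 steps counted, the same change of level shifts the reaction energy by +7.3 kcal/mol in the median, by +6.2 kcal/mol to +8.4 kcal/mol in eight of ten; among those counted, this step lies inside that span. As to a further step of the class, add 7.3 kcal/mol to the value at B3LYP-D3(BJ)/def2-SVP, and the result estimates its reaction energy at B3LYP-D3(BJ)/def2-TZVP, with a margin of 1.1 kcal/mol (how far the span above reaches from its median); the margin is on the shift between the two levels alone, not on how accurate either level is. On this step: -36.5 kcal/mol plus 7.3 kcal/mol gives -29.2 kcal/mol, where B3LYP-D3(BJ)/def2-TZVP gives -29.1 kcal/mol; the difference, 0.1 kcal/mol, is inside the margin. With the geometries unchanged, a better level, ωB97M-V/def2-TZVP, gives this step a reaction energy of -39.7 kcal/mol.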